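The 2-furyl member: `C[N+:6]([BH-:9](c1ccco1)c1ccco1)=[CH2:5]>>C[N:6]([B:9](c1ccco1)c1ccco1)[CH3:5]`

The cyclopropyl member: `C[N+:6]([BH-:9](C1CC1)C1CC1)=[CH2:5]>>C[N:6]([B:9](C1CC1)C1CC1)[CH3:5]`

Read from left to right, both reactions drawn here are of one class: each is a hydride shift from boron to carbon in the Lewis adduct of a borane and an imine.

Both the 2-furyl member and the cyclopropyl member share one reacting core. The bond B9-N6 links the borane part of each reactant to its imine part. Boron B9 carries the hydrogen H9 and the formal negative charge, while nitrogen N6 carries a methyl group and the formal positive charge and is joined by a double bond to the methylene carbon C5. Each reactant is neutral overall. In both reactions H9-C5 forms and B9-H9 breaks, and C5-N6 drops to a single bond in the same step. The one group that is changed stands on B9, an atom of the bond that breaks: each ring group is bonded directly to this reacting atom, and B9 carries two of them. In the 2-furyl member each is a five-membered ring of four carbons and one oxygen, attached through the ring carbon next to the oxygen. In the cyclopropyl member each is a three-membered ring of carbon atoms. Each product is a neutral molecule with three-coordinate boron: B9 holds its two ring groups and N6, and N6 bears two methyl groups, one of them made from C5 and H9.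

Each structure is the one optimised at B3LYP-D3(BJ)/def2-SVP, whatever the level of its energy; which barrier is the lower is said only for gaps over 1.0 kcal/mol; electronic energy and the gas phase apply to every barrier here; for either member a barrier is the height above the reactant at its lowest located minimum.

For the 2-furyl member the barrier at M06-2X/def2-TZVP is 33.1 kcal/mol, for the cyclopropyl member it is 29.0 kcal/mol: the cyclopropyl member has the lower barrier, by 4.1 kcal/mol.

The 2-furyl member's barrier stands at 32.5 kcal/mol and the cyclopropyl member's at 28.4 kcal/mol at ωB97M-V/def2-TZVP, a gap of 4.1 kcal/mol with the cyclopropyl member as the lower.

Set against M06-2X/def2-TZVP, ωB97M-V/def2-TZVP moves the 2-furyl member's barrier by -0.6 kcal/mol and the cyclopropyl member's by -0.6 kcal/mol; the gap, the cyclopropyl member's barrier less the 2-furyl member's, stays at -4.1 kcal/mol: unchanged to the tenth.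

Over 130 counted pairs, made of 95 reactions of this class, 0.4 kcal/mol is the median size of a barrier's move and 0.4 kcal/mol that of a gap's; eight of ten gaps move by 0.7 kcal/mol or less; 78 of the pairs have a gap that is called at M06-2X/def2-TZVP: at ωB97M-V/def2-TZVP the order is kept in 74 of these, turned round in none and too close to call in 4; this pair is one of those counted.

As for a further pair of this class, what the gap is at M06-2X/def2-TZVP serves as the estimate at ωB97M-V/def2-TZVP, and eight of ten stay within 0.7 kcal/mol of that; the barriers themselves move no further in this class: 0.4 kcal/mol in the median against 0.4 kcal/mol; how true either level is lies outside these numbers.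

The gap of this pair moves by 0.0 kcal/mol, which lies within the 0.7 kcal/mol that covers eight cases of ten; the cyclopropyl member has the lower barrier at M06-2X/def2-TZVP and at ωB97M-V/def2-TZVP alike: the order holds.

How often such an estimate holds was counted on some computed cases of the class; for further cases it may hold less often.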